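Which bonds change in this step, and what barrier does it have?

Start with the groups drawn on and next to the reacting atoms in `Oc1ccc([C@@H:9]([C:8]#[CH:1])[O:2][CH:6]=[CH2:5])cc1>>Oc1ccc([CH:9]=[C:8]=[CH:1][CH2:5][CH:6]=[O:2])cc1`. As drawn, from left to right, this step is a propargyl Claisen-type [3,3]-sigmatropic rearrangement to an allene.

The reactant, `[CH:1]#[C:8][C@@H:9]([O:2][CH:6]=[CH2:5])c1ccc(O)cc1`, is a propargylic vinyl ether, and C9 is its stereocentre as drawn. C9 bears one hydrogen, a phenol ring, the ethynyl group and the ether oxygen O2. The hydroxyl group stands outside the reacting atoms, on the ring carbon para to the one bonded to C9. In the ethynyl group, C8 bears no hydrogen and the terminal carbon C1 bears one. The other neighbour of O2 is C6, which bears one hydrogen and is double-bonded to C5, a methylene end.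

Now read along the chain from C1 through C8, C9, O2 and C6 to C5. It has six atoms, with the triple bond at one end and the double bond at the other. C1-C5 forms, joining the two ends of that chain, and O2-C9 breaks in the same step. C6-O2 rises to a double bond, C9-C8 rises to a double bond, and C5-C6 drops to a single bond. The triple bond C8-C1 becomes a double bond. At the saddle point, these six reacting atoms form a ring.

The product, `[O:2]=[CH:6][CH2:5][CH:1]=[C:8]=[CH:9]c1ccc(O)cc1`, has two new features. One is an aldehyde group, with C6 bearing O2 and one hydrogen. The other is an allene running from C9 through C8 to C1, where C9 bears the phenol ring and one hydrogen, and C1 bears one hydrogen and the methylene carbon C5.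

Electronic energies in the gas phase, barriers from the reactant at its lowest located minimum; both levels on geometries from B3LYP-D3(BJ)/def2-SVP. -1.2 kcal/mol: by so much this step's barrier moves from B3LYP/def2-SVP, 24.4 kcal/mol, to B3LYP-D3(BJ)/def2-SVP, 23.2 kcal/mol. Its class, 112 steps computed alike, has a median of -2.3 kcal/mol for that change, with eight of ten from -3.9 kcal/mol to -1.1 kcal/mol: this step lies inside that span. The barrier at B3LYP/def2-SVP with the class's median added came within 1.6 kcal/mol of the barrier at B3LYP-D3(BJ)/def2-SVP in eight of ten or more of these steps: allow for as much on a next step of the class. This step's own sum, 22.1 kcal/mol, misses its barrier at B3LYP-D3(BJ)/def2-SVP by 1.1 kcal/mol: within the allowance.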